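A methyl group and a furan ring sit on the two alkene carbons of this ketone, and a carbonyl group bridges the ring: `C[C:4]1=[C:3](c2ccco2)[C@H:7]2CC[C@@H:2]1[C:8]2=[O:5]>>C[C:4]1=[CH:2]CC[CH:7]=[C:3]1c1ccco1.[C-:8]#[O+:5]`.

As drawn, from left to right, this step is a cheletropic loss of carbon monoxide from a cyclic ketone to a diene.

The reactant `C[C:4]1=[C:3](c2ccco2)[C@H:7]2CC[C@@H:2]1[C:8]2=[O:5]` is a bridged bicyclic ketone. Its carbonyl carbon C8 carries O5, bears no hydrogen, and is bonded to C2 and C7, forming a one-atom bridge between them. C2 and C7 are the bridgeheads, and each bears one hydrogen. Two further bridges link these carbons. One is a chain of two methylene groups, which takes no part in the bond changes. The other is the double bond C3-C4. C4 carries the methyl group and is bonded to C2. C3 carries the furan ring, attached through the ring carbon next to the furan oxygen, and is bonded to C7. Neither C3 nor C4 bears a hydrogen.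

Two bonds break, C7-C8 and C2-C8, and these are the two links that hold the carbonyl carbon in the molecule. No new bond appears between atoms that were unconnected in the reactant. C7-C3 rises to a double bond, C4-C2 rises to a double bond, and C3-C4 drops to a single bond. The product `C[C:4]1=[CH:2]CC[CH:7]=[C:3]1c1ccco1` is a cyclohexadiene whose two double bonds are joined through C3-C4, with C2 and C7 now alkene carbons bearing one hydrogen each. The other product is carbon monoxide, `[C-:8]#[O+:5]`, drawn with a triple bond between C8 and O5, a formal negative charge on C8 and a formal positive charge on O5.

In this class one molecule passes through the saddle point; level, geometries and harmonic frequencies: B3LYP-D3(BJ)/def2-SVP, gas phase; both barriers count from the reactant at its lowest located minimum.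

Zero-point energy is what a molecule's vibrations keep at absolute zero; a barrier takes in its change from starting point to saddle point.

The barrier goes from 37.7 kcal/mol in electronic energy to 35.2 kcal/mol with zero-point energy: by -2.5 kcal/mol.

383 reactions of the class are counted: their median correction is -2.5 kcal/mol, and four of five run from -2.8 kcal/mol to -2.3 kcal/mol.

What to try on a further reaction of the class: take off 2.5 kcal/mol, allow a margin of 0.3 kcal/mol; at least four cases in five stayed inside that.

37.7 kcal/mol less 2.5 kcal/mol leaves 35.2 kcal/mol; computed: 35.2 kcal/mol; the gap, 0.0 kcal/mol, lies inside the margin.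

How often such an estimate holds was counted on some computed cases of the class; for further cases it may hold less often.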